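Which bonds have to be made and broken in `n1(-c2ccc(OC)[c:2]c2OC[CH:4]=[CH2:3])c2c(cccc2)nc1N>>O1c2[c:2](c(ccc2-n2c(nc3ccccc23)N)OC)[C@@H:4](C1)[CH2:3]`? C4-C2 forms, and no bond breaks. C3-C4 falls to a single bond. The change drawn is an attack of an aryl radical on an allyl group that makes a five-membered ring.

What sits on the reacting atoms? C2 is the ring carbon with the unpaired electron. One of its ring neighbours carries the methoxy group, and the other carries the oxygen that bears the allyl group. That oxygen is joined through a methylene group to C4, and C4 is doubly bonded to C3, the terminal carbon. A fused nitrogen ring system with an amino group stands on the aryl ring, next to the oxygen-bearing carbon, and is bonded to neither C2 nor C4. In the product, C4 carries one hydrogen, and C3 is a methylene carbon with the unpaired electron.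

The drawing leaves two matters open. How close are C2 and C4 in the transition state? And how long is C3-C4 there? The optimised structure has C4-C2 measuring 2.32 Å in the transition state and C3-C4 at 1.34 Å at the saddle point.

What are those lengths to be read against? The calculation places C3-C4 at 1.32 Å in the path's first minimum, against C3-C4 at 1.48 Å at the end of the path. The new bond itself stands as C4-C2 at 1.52 Å at the path's product end.

Only now does energy come in: what is the barrier, and where does the step finish? For the energies, counting starts at the minimum at the start of the path, with gas-phase free energy (1 atm, 298 K, Grimme's treatment of low modes). Both geometries and energies rest on a neural network potential, OrbMol v2. The computation yields a 2.1 kcal/mol barrier. For the step as a whole it returns a -34.8 kcal/mol reaction energy, between the minima at either end. One starting conformer stands behind the barrier. The potential was fitted to ωB97M-V with def2-TZVPD.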